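In this case a forecaster could see the drawn structures and the list of bonds that change, and it saw no number of the calculation. The reaction as drawn is `C([C@H](O)COC(=O)c1c(F)cccc1)[N:8](C(C)(C)CNC(N1CCOCC1)=O)CCC[CH2:7][Br:4]>>C1C[CH2:7][N+:8](C[C@@H](COC(c2c(F)cccc2)=O)O)(C(C)(C)CNC(N2CCOCC2)=O)C1.[Br-:4]`. What happens here is a displacement of bromide by an amine of the same chain, which closes a ring. In the reactant, N8 bears three carbon groups: a butyl chain whose terminal carbon C7 carries Br4, a hydroxypropyl arm that holds a fluorobenzoate ester, and a tertiary carbon with two methyl groups and a methylene linked to a urea. In the product N8 bears four carbon groups and a formal positive charge, and bromide stands apart. The product holds a new five-membered ring, made up of the nitrogen and the four chain carbons. N8-C7 forms and C7-Br4 breaks. Two questions remain open to anyone who has only these drawings: how high the barrier is, and how long the two changing bonds are at the saddle point.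

The forecaster reasoned that a neutral molecule becoming a separated ion pair in the gas phase should pay dearly for the charge separation. The forecaster judged the five-membered closure favourable. The groups on the nitrogen were expected to raise the barrier a little, and the hydroxyl group and the urea hydrogen were expected to reach the departing bromide and lower it noticeably. The forecaster reasoned from these effects to one figure for the barrier. The forecaster expected C7-Br4 to be stretched well beyond its normal length. The forecaster reasoned that N8-C7 should be fairly advanced, because the charge separation would call for a late transition state.

The neural network potential OrbMol v2 supplied both geometries and energies. Numbers mean gas-phase electronic energy, measured from the path's first minimum. For the step as a whole the calculation yields a reaction energy that comes to 1.2 kcal/mol from the first minimum to the last, where the products lie together as an ion pair. To form the products the reactant must clear a barrier that comes to 27.4 kcal/mol. The blind forecast of 21.0 kcal/mol for the barrier proved 6.4 kcal/mol too low. One initial conformer lies behind the barrier.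

The two bonds come next. GFN2-xTB provided the bond orders, of Wiberg's kind. For the bond that breaks, the reactant has C7-Br4 measuring 1.95 Å at the start of the path. The computed saddle point has C7-Br4 with a bond order of 0.53 in the transition state and a C7-Br4 distance of 2.52 Å at the transition state. The guess of 2.55 Å for C7-Br4 lay 0.03 Å too long. For the bond that forms, the product has an N8-C7 separation of 1.54 Å in the path's last minimum. The saddle point carries N8-C7 with a bond order of 0.34 at the saddle and an N8-C7 distance of 2.06 Å in the transition state. The guess of 2.10 Å for N8-C7 turned out 0.04 Å too long. The potential mimics ωB97M-V with def2-TZVPD. The uphill reaction energy belongs to the gas phase. A polar solvent stabilises the ammonium and bromide ions, and there such a ring closure runs downhill.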